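`C[C:9]1=[C:6](c2c(F)c(F)c(F)c(F)c2F)[CH2:3][S:7](=O)(=O)[CH2:4]1`

Start with the ring as drawn, which has five members. Going round it, S7 is bonded to C3, C3 to C6, C6 to C9, C9 to C4, and C4 back to S7. S7 carries two oxygens. C3 and C4 are methylene carbons, each with two hydrogens and no other group. C6 carries a pentafluorophenyl group and C9 carries a methyl group. A double bond links C6 and C9, so the two substituted carbons sit side by side, and the two methylene carbons flank the sulfur.

The step drawn here, read from left to right, is a cheletropic loss of sulfur dioxide from a 3-sulfolene to a diene.

Which bonds have to change? C3-S7 and C4-S7 break, and the sulfur leaves with its two oxygens as `O=[S:7]=O`. C3-C6 rises to a double bond. C9-C4 rises to a double bond as well. C6-C9 drops to a single bond. What remains of the ring is the diene `[CH2:4]=[C:9](C)[C:6](=[CH2:3])c1c(F)c(F)c(F)c(F)c1F`, with C3 and C4 as its two methylene ends.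

What would one expect from these structures alone? The forecaster reasoned that both carbon-sulfur bonds would break through a single transition state. It expected the whole process to run in one stage.

How hard should that be? The forecaster argued that two strong bonds would have to stretch together before the new double bonds were well formed. It thought the gain from the diene and the small molecule would arrive late on the path. The forecaster thought the substituents would change this only mildly. It reasoned that the opening ring would let the aryl group twist and that this should lower the barrier somewhat.

Would the two breaking bonds stretch equally? The forecaster reasoned that C3-S7 would lengthen ahead of C4-S7. It argued that partial cleavage at C3 would give an allylic fragment across C3, C6 and C9. It mistakenly held that this fragment should pass electron density into the fluorinated ring, but that ring sits on C6, the fragment's middle carbon, so an allylic charge or radical cannot spread into it. The forecaster also expected the transition state to lie roughly midway along the path.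

Now to the calculation and the terms of its numbers. The level is B3LYP-D3(BJ)/def2-SVP in the gas phase and the energies are given in electronic energy, unless something else is named; a barrier is counted from the minimum at the reactant end of the path. Bond orders are Wiberg bond orders in the IAO basis.

Does the path break into separate stages? The blind forecast that the path would run in one stage holds: the path runs in one stage.

What is there to look at on the way up? The place to look is the pair of carbon-sulfur bonds, whose distances and bond orders describe the ring as it opens. At 24% of the stretch of the path in which the bonds change the electronic energy at B3LYP-D3(BJ)/def2-SVP in the gas phase is 14.2 kcal/mol above the minimum at the reactant end of the path, with C3-S7 at 2.11 Å (bond order 0.56), C4-S7 at 1.94 Å (0.66).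

How high is the summit of this profile? The calculation gives a barrier of 22.6 kcal/mol in electronic energy above the minimum at the reactant end of the path at B3LYP-D3(BJ)/def2-SVP in the gas phase; beside it stands a barrier of 36.9 kcal/mol in electronic energy above the minimum at the reactant end of the path at ωB97M-V/def2-TZVP//B3LYP-D3(BJ)/def2-SVP in the gas phase. The blind forecast of 30.0 kcal/mol for the barrier in electronic energy above the minimum at the reactant end of the path at B3LYP-D3(BJ)/def2-SVP in the gas phase was 7.4 kcal/mol too high.

Where along the stretch does that summit stand? The transition state comes at 53% of the stretch of the path in which the bonds change. The blind forecast that the transition state would be central holds: judged by how far the bond changes have come, the transition state is central.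

Do the two carbon-sulfur bonds change together or one after the other? C3-S7 reaches half of its change at 44% of the stretch of the path in which the bonds change, and C4-S7 reaches half of its change at 53% of that stretch. On the sequence of this pair, the blind forecast that C3-S7 would change before C4-S7 along the path has the numbers leaning for it: they put C3-S7 ahead, though not by enough on every measure for a firm call.

What is left to see on the far side of the summit? The same pair of distances and bond orders is the thing to look at next. At 74% of the stretch of the path in which the bonds change the electronic energy at B3LYP-D3(BJ)/def2-SVP in the gas phase is 18.9 kcal/mol above the minimum at the reactant end of the path, with C3-S7 at 2.65 Å (bond order 0.12), C4-S7 at 2.48 Å (0.19).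

At 74% of that stretch the path is not yet at its end: the energy there lies 17.4 kcal/mol above the minimum at the product end of the path. The calculation finds a 1.5 kcal/mol reaction energy in electronic energy between the minima at the two ends of the path at B3LYP-D3(BJ)/def2-SVP in the gas phase. A basis as small as def2-SVP describes oxidised sulfur poorly. For steps of this kind the more reliable ωB97M-V/def2-TZVP puts the reaction energy about 13 kcal/mol higher than B3LYP-D3(BJ)/def2-SVP does, which would make it about +14 kcal/mol for this step.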